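Look at this reaction with me: `[CH:2](/[N:8]=C(/Nc1ccc(S(N)(=O)=O)cc1)S)c1ccccc1.O=S(=O)([CH:7]=[CH2:3])c1ccccc1>>S/C(=[N:8]\[C@@H:2]([CH2:3][CH:7]S(=O)(=O)c1ccccc1)c1ccccc1)Nc1ccc(cc1)S(=O)(=O)N`. What struck the forecaster first on seeing these structures? The forecaster thought that the benzylic radical at C2 should be strongly stabilized by its neighbour N8 and the double bond at N8. It reasoned that the spin should spread over the phenyl ring, C2, N8 and the next carbon along. In kind, the step is an addition of a carbon radical to an alkene that bears an acceptor group. The forecaster expected that adding at C2 would give up all of this delocalization, and it thought this should raise the barrier. It also expected a merely moderate release of energy because the new radical would gain little from the sulfonyl group.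

What pulls the other way? The forecaster judged the radical to be nucleophilic and the alkene to be electron-poor, so it expected some help from charge transfer. So how high would you go? The forecaster concluded that the barrier should stand above that of a simple alkyl radical. It expected a value near or somewhat above that of a plain benzylic radical adding to an activated alkene.

And the new bond? The forecaster reasoned that a step of this energy should have a transition state neither very early nor very late. It argued that the stabilized radical should push the forming C2-C3 bond slightly toward the product side.

Now for the calculation. Gas-phase electronic energy is meant, measured from the complex of the two partners. Behind geometries and energies stands OrbMol v2, a neural network potential. How high is the climb? The computation returns a barrier of 15.7 kcal/mol. The blind guess of 13.0 kcal/mol for the barrier lay 2.7 kcal/mol too low. Next comes a reaction energy that comes to -0.1 kcal/mol between the minima at either end. At this level, and measured from the complex, the step releases less energy than the forecaster expected. The start is one located arrangement of the partners, in one conformer, which need not be the lowest.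

Turn now to the structures, and set the pictures side by side. C3-C7 is the double bond of the drawn alkene, and in the product it becomes a single bond. You see a C3-C7 distance of 1.32 Å at the reactant end of the path, a C3-C7 distance of 1.37 Å at the saddle point and a C3-C7 distance of 1.48 Å at the end of the path. What about the bond between N8 and C2? Here you find N8-C2 at 1.34 Å in the path's first minimum, an N8-C2 distance of 1.37 Å at the transition state and an N8-C2 distance of 1.44 Å at the path's product end. And the new bond, C2-C3? The optimised structures have C2-C3 at 1.56 Å at the end of the path and a C2-C3 distance of 2.08 Å at the transition state. The guess of 2.22 Å for C2-C3 came out 0.14 Å too long. The potential aims to copy ωB97M-V with def2-TZVPD.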